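`C[C:2]([CH3:5])=[CH:7]/[C:1](C)=[N:8]/c1cc(F)cc(F)c1`

A: H5-N8 has to form and H5-C5 has to break in `C[C:2]([CH3:5])=[CH:7]/[C:1](C)=[N:8]/c1cc(F)cc(F)c1>>C[C:2](=[CH2:5])/[CH:7]=[C:1](/C)[NH:8]c1cc(F)cc(F)c1`.

B: Where does H5 start, and how far apart are its two ends of the chain?

A: It starts on C5, a methyl carbon on C2. C2 is double-bonded to C7, C7 is joined to C1, and C1 is double-bonded to N8, which carries the difluorophenyl ring. Three carbons, C2, C7 and C1, stand between C5 and N8.

B: What happens to the bonds along that chain?

A: C5-C2 rises to a double bond and C7-C1 rises to a double bond. C2-C7 drops to a single bond and C1-N8 drops to a single bond.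

B: And the groups off the chain? C2 has a second methyl group, and C1 has one of its own.

A: Both methyl groups stay where they are, and the ring with its two fluorines is drawn alike on both sides.

A: The step drawn here, read from left to right, is a [1,5] sigmatropic shift of hydrogen from a methyl group, cis to the imine carbon and facing the lone pair of nitrogen, to the nitrogen of a 1-azadiene, giving a dienamine.

B: Which structures carry the energies?

A: The saddle point and the minima on both sides were optimised at B3LYP-D3(BJ)/def2-SVP. Every other level is a single point on those geometries. Unless something else is named, barriers are counted from the reactant at its lowest located minimum and given in electronic energy, in the gas phase, at B3LYP-D3(BJ)/def2-SVP.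

B: Then three questions are open. What does the dispersion term do to the barrier? What does each of the other levels do to it? And how high is the barrier at each level?

A: Start with the dispersion term. At B3LYP-D3(BJ)/def2-SVP, in electronic energy, the D3(BJ) dispersion term moves the barrier, counted from the reactant at its lowest located minimum, by 0.5 kcal/mol: the two values count as about the same.

B: Now a change of both functional and basis set. What comes of M06-2X/6-31G(d)?

A: With B3LYP-D3(BJ)/def2-SVP as the reference, M06-2X/6-31G(d)//B3LYP-D3(BJ)/def2-SVP gives a barrier, counted from the reactant at its lowest located minimum, that is 5.5 kcal/mol higher, in electronic energy in the gas phase.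

B: And PBE0-D3(BJ)/def2-TZVP, the remaining level?

A: With B3LYP-D3(BJ)/def2-SVP as the reference, PBE0-D3(BJ)/def2-TZVP//B3LYP-D3(BJ)/def2-SVP moves the barrier, counted from the reactant at its lowest located minimum, by no more than 0.4 kcal/mol, in electronic energy in the gas phase: the two values count as about the same.

B: Those are shifts. What are the barriers themselves, in the same order?

A: The reference is a 24.9 kcal/mol barrier in electronic energy above the reactant at its lowest located minimum at B3LYP-D3(BJ)/def2-SVP in the gas phase. With the dispersion term taken away, the saddle point stands at a 25.4 kcal/mol barrier in electronic energy above the reactant at its lowest located minimum at B3LYP/def2-SVP//B3LYP-D3(BJ)/def2-SVP in the gas phase. Next comes a 30.4 kcal/mol barrier in electronic energy above the reactant at its lowest located minimum at M06-2X/6-31G(d)//B3LYP-D3(BJ)/def2-SVP in the gas phase. The series closes with a 24.5 kcal/mol barrier in electronic energy above the reactant at its lowest located minimum at PBE0-D3(BJ)/def2-TZVP//B3LYP-D3(BJ)/def2-SVP in the gas phase.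

B: That covers the saddle point. What lies between the two minima, H5 on C5 at one end and the former H5 on N8 at the other?

A: The calculation starts from a reaction energy that comes to 3.6 kcal/mol in electronic energy between the reactant and the product, each at its lowest located minimum at B3LYP-D3(BJ)/def2-SVP in the gas phase. With the dispersion term taken away, there is a reaction energy that comes to 4.0 kcal/mol in electronic energy between the reactant and the product, each at its lowest located minimum at B3LYP/def2-SVP//B3LYP-D3(BJ)/def2-SVP in the gas phase. Next comes a reaction energy that comes to 7.1 kcal/mol in electronic energy between the reactant and the product, each at its lowest located minimum at M06-2X/6-31G(d)//B3LYP-D3(BJ)/def2-SVP in the gas phase. The series closes with a reaction energy that comes to 3.7 kcal/mol in electronic energy between the reactant and the product, each at its lowest located minimum at PBE0-D3(BJ)/def2-TZVP//B3LYP-D3(BJ)/def2-SVP in the gas phase.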